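What do the drawn structures alone tell us? The diene `[CH2:2]=[CH:8][C:5](=[CH2:1])Cl` carries a chlorine on C5, an inner carbon, and its two ends C1 and C2 are plain methylene groups. The partner `[CH2:4]=[CH:9][N+](=O)[O-]` has a nitro group on C9, while C4 is a bare methylene end. In the product `O=[N+]([O-])[C@H:9]1[CH2:4][CH2:2][CH:8]=[C:5](Cl)[CH2:1]1` a new bond C2-C4 forms and a new bond C1-C9 forms. C8-C5 rises to a double bond. C2-C8 drops to a single bond, C5-C1 drops to a single bond, and C4-C9 drops to a single bond. At the transition state the reacting atoms form a ring of six atoms, and the shape is endo.

How high should the climb be? The forecaster reasoned that the nitro group pulls electrons strongly and that the barrier should therefore lie below that of a pair without such a group. The forecaster thought that the chlorine would leave the reactivity of the diene about unchanged. For the reaction energy, it reasoned that trading two pi bonds for two sigma bonds should release a great deal of energy, and that the nitro group would change this little.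

Before any number can be quoted, its convention has to be known: what follows is electronic energy at ωB97M-V/def2-TZVP on geometries from B3LYP-D3(BJ)/def2-SVP in the gas phase wherever nothing else is named, with each barrier counted from the separated molecules. For this saddle point the calculation finds a 16.6 kcal/mol barrier in electronic energy above the separated molecules at ωB97M-V/def2-TZVP//B3LYP-D3(BJ)/def2-SVP in the gas phase. As to that height, the blind forecast of 14.0 kcal/mol for the barrier in electronic energy above the separated molecules at ωB97M-V/def2-TZVP//B3LYP-D3(BJ)/def2-SVP in the gas phase lies 2.6 kcal/mol under the calculated value. The product side has a reaction energy in electronic energy between the separate, relaxed molecules of the two sides at ωB97M-V/def2-TZVP//B3LYP-D3(BJ)/def2-SVP in the gas phase that comes to -51.3 kcal/mol. The blind forecast of -36.0 kcal/mol for the reaction energy in electronic energy between the separate, relaxed molecules of the two sides at ωB97M-V/def2-TZVP//B3LYP-D3(BJ)/def2-SVP in the gas phase lies 15.3 kcal/mol over the calculated value.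

Is the bare electronic energy the number one wants? Vibrations come next: going from electronic energy to electronic energy with zero-point energy at B3LYP-D3(BJ)/def2-SVP in the gas phase raises the barrier, counted from the separated molecules, by 1.9 kcal/mol. The enthalpy of activation is the difference in enthalpy between the saddle point and the chosen starting point, that is, the electronic difference with zero-point and thermal terms added. Here going from electronic energy to enthalpy at B3LYP-D3(BJ)/def2-SVP in the gas phase moves the barrier, counted from the separated molecules, by 1.0 kcal/mol, which counts as about the same. What does the step to free energy do? The same saddle point then stands as a 31.8 kcal/mol barrier in free energy (harmonic, 1 atm) above the separated molecules at ωB97M-V/def2-TZVP//B3LYP-D3(BJ)/def2-SVP in the gas phase. Does the treatment of the low modes matter? With it changed, the result is a 32.2 kcal/mol barrier in free energy (low modes after Grimme, 1 atm) above the separated molecules at ωB97M-V/def2-TZVP//B3LYP-D3(BJ)/def2-SVP in the gas phase. And the standard state? The harmonic value becomes a 30.0 kcal/mol barrier in free energy (harmonic, 1 M) above the separated molecules at ωB97M-V/def2-TZVP//B3LYP-D3(BJ)/def2-SVP in the gas phase.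

One question remains: from where is all this counted? The two partners can form a complex, and from there one computes a 17.8 kcal/mol barrier in electronic energy above the complex of the two partners at ωB97M-V/def2-TZVP//B3LYP-D3(BJ)/def2-SVP in the gas phase.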